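Which bonds change in the step `CCOC(=O)/[C:4]([CH3:6])=[CH:7]/[C:1](C)=[O:8]>>CCOC(=O)[C:4](=[CH2:6])/[CH:7]=[C:1](/C)[OH:8]`, and how high is its barrier?

C6 is a methyl carbon on C4, and C4 also carries the ethyl ester group. C4 is joined by a double bond to C7, a carbon with one hydrogen, and C7 is joined by a single bond to C1. C1 carries a second methyl group and the carbonyl oxygen O8. The reactant is neutral and open-chain, and its reacting atoms form the chain from C6 through C4, C7 and C1 to O8, with H6 on C6.

The step drawn here, read from left to right, is a [1,5] sigmatropic shift of hydrogen from a methyl group, cis to the carbonyl group, to the oxygen of an enone or enal, giving a dienol.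

H6 passes from carbon to oxygen: the H6-C6 bond breaks and the H6-O8 bond forms. Along the chain between these two atoms, C6-C4 rises to a double bond, C4-C7 drops to a single bond, C7-C1 rises to a double bond, and C1-O8 drops to a single bond. What is new in the product is a methylene end at C6 and a hydroxyl group on C1, with O8 as its oxygen and H6 as its hydrogen.

One level throughout, B3LYP-D3(BJ)/def2-SVP, geometries and harmonic frequencies included; 298.15 K, an ideal gas at 1 atm; in this class one molecule passes through the saddle point; each barrier is taken from the reactant at its lowest located minimum. A free energy of activation holds more than the electronic barrier: the changes in zero-point energy and thermal enthalpy, and the entropy change times minus the temperature. The correction of -1.8 kcal/mol carries this step's electronic barrier, 28.9 kcal/mol, to the barrier in free energy, 27.1 kcal/mol. The corrections of 225 counted steps of the class have a median of -1.6 kcal/mol; four fifths lie from -2.0 kcal/mol to -1.2 kcal/mol; the step told here lies inside that range. The rule to carry over: electronic barrier less 1.6 kcal/mol gives the barrier in free energy, within 0.4 kcal/mol for at least four in five counted steps. Checked on this step itself: 27.3 kcal/mol from the rule, 27.1 kcal/mol from the calculation, a distance of 0.2 kcal/mol, inside the margin.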